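`[CH:7]#[N+:8][NH-:6].C/[CH:1]=[CH:5]/C>>C[C@@H:1]1[CH:7]=[N:8][NH:6][C@H:5]1C`

`[CH:7]#[N+:8][NH-:6].C/[CH:1]=[CH:5]/[N+](=O)[O-]>>C[C@H:1]1[CH:7]=[N:8][NH:6][C@@H:5]1[N+](=O)[O-]`

Taken from left to right as drawn, each of the two reactions is a 1,3-dipolar cycloaddition of a nitrile imine to an alkene.

The single change between the two structures is the group on C5: a methyl group in the methyl member, a nitro group, bound through its nitrogen, in the nitro member. On the left-hand side of both stands the same nitrile imine, `[CH:7]#[N+:8][NH-:6]`, a chain of C7, N8 and N6 with a triple bond C7-N8, a positive formal charge on N8 and a negative one on N6. Its partner is an alkene with a C1-C5 double bond and a methyl group on C1: `C/[CH:1]=[CH:5]/C` in the methyl member, `C/[CH:1]=[CH:5]/[N+](=O)[O-]` in the nitro member. The right-hand side of each is one molecule, a five-membered ring of C1, C7, N8, N6 and C5: `C[C@@H:1]1[CH:7]=[N:8][NH:6][C@H:5]1C` and `C[C@H:1]1[CH:7]=[N:8][NH:6][C@@H:5]1[N+](=O)[O-]`. The new bonds are C7-C1 and N6-C5. C7-N8 drops to a double bond, and C1-C5 drops to a single bond. The formal charges on N8 and N6 are gone. On both sides the changed group stands directly on C5, an atom whose bonds change: an alkene carbon on the left, the ring carbon bonded to N6 on the right.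

Which member has the lower, that is the more negative, reaction energy is said only for differences above 1.0 kcal/mol; the four reaction energies are electronic energies, computed at B3LYP-D3(BJ)/def2-SVP; both reaction energies are defined alike: the difference between the separate, relaxed molecules of the two sides, with the left-hand side subtracted; structures are not part of the comparison: reactants and products are the gas-phase ones in both media.

Taken in the gas phase, the reaction energy is -62.3 kcal/mol in the methyl member's case and -65.1 kcal/mol in the nitro member's: a difference of 2.8 kcal/mol, and the nitro member lies lower.

For the reaction energy in a conductor-like polarizable continuum model of toluene the calculation returns -61.8 kcal/mol for the methyl member and -63.4 kcal/mol for the nitro member, so that the nitro member lies 1.6 kcal/mol lower.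

The difference, the nitro member's reaction energy less the methyl member's, is what a formal exchange would cost or give: the nitro member's reaction forwards together with the methyl member's backwards.

The shifts from the gas phase to the conductor-like model of toluene are +0.5 kcal/mol (the methyl member) and +1.7 kcal/mol (the nitro member); the difference reads -2.8 kcal/mol in the gas phase and -1.6 kcal/mol in the conductor-like model of toluene and so changes by 1.2 kcal/mol.

For this class the count runs over 178 pairs, which draw on 213 reactions: the median sizes are 0.7 kcal/mol for the shift of a reaction energy and 0.4 kcal/mol for the change of a difference; in eight pairs out of ten the change stays at 0.6 kcal/mol or less; for the 123 pairs that can be ranked in the gas phase, the ranking in the conductor-like model of toluene is the same in 114, reversed in none and too close to call in 9; the pairs counted for the class include this pair.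

For a pair of the class that was not counted, carry the difference in the gas phase over unchanged; eight times out of ten the difference in the conductor-like model of toluene lies within 0.6 kcal/mol of that; the lower member stays the lower in 114 of 123 pairs that can be ranked; one reaction energy alone shifts by 0.7 kcal/mol in the median, more than the 0.4 kcal/mol of a difference but short of double; agreement between the two settings is counted; the accuracy of the continuum model is a separate matter.

This pair: a change of 1.2 kcal/mol in the difference, outside the 0.6 kcal/mol that covers eight pairs in ten; and the nitro member keeps the lower reaction energy from the gas phase to the conductor-like model of toluene.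

How often such an estimate holds was counted on some computed cases of the class; for further cases it may hold less often.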